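Take the four-membered ring on the left of `CCC(=O)[C:2]1=[CH:1][C:9](=O)[CH2:7]1>>CCC(=O)[C:2]([CH:1]=[C:9]=O)=[CH2:7]`. C2 carries the propanoyl side chain, and the ring double bond joins it to C1, which holds one hydrogen. C9 is the ring carbonyl carbon, sitting between C1 and the ring methylene C7, and C7 closes the ring back onto C2. So the carbonyl carbon and the carbon bearing the side chain both have the methylene as a neighbour. On the right the ring is gone. C7 is now an end methylene on C2, and C9 keeps its oxygen at the far end of the chain. The propanoyl group looks the same on both sides of the arrow. Reading the drawing from left to right, C9-C7 breaks and the ring opens. In the same step C9-C1 rises to a double bond, C2-C7 rises to a double bond and C1-C2 drops to a single bond.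

The step drawn here, read from left to right, is an electrocyclic ring opening of a cyclobutenone to a vinylketene.

The saddle point and the minima on both sides were optimised at B3LYP-D3(BJ)/def2-SVP in the gas phase. Every other level here is a single point on those structures. When I pick a barrier out of a paper, I want to see the level written beside it. How far does the number for this opening move when the basis set changes? And how far does it move when method and basis set change in one go?

Unless something else is named, barriers are counted from the reactant at its lowest located minimum and given in electronic energy, in the gas phase, at B3LYP-D3(BJ)/def2-SVP. Take the two other basis sets with the same method, beginning with the smaller name on the list of levels.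

Set against B3LYP-D3(BJ)/def2-SVP, B3LYP-D3(BJ)/6-31G(d)//B3LYP-D3(BJ)/def2-SVP moves the barrier, counted from the reactant at its lowest located minimum, by 0.1 kcal/mol: the two values count as about the same; both barriers are in electronic energy in the gas phase. Then comes the third basis set. Set against B3LYP-D3(BJ)/def2-SVP, B3LYP-D3(BJ)/def2-TZVP//B3LYP-D3(BJ)/def2-SVP lowers the barrier, counted from the reactant at its lowest located minimum, by 1.5 kcal/mol; both barriers are in electronic energy in the gas phase. The last level swaps method and basis set. Set against B3LYP-D3(BJ)/def2-SVP, ωB97X-D/6-311+G(d,p)//B3LYP-D3(BJ)/def2-SVP raises the barrier, counted from the reactant at its lowest located minimum, by 3.5 kcal/mol; both barriers are in electronic energy in the gas phase.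

So how high is the barrier in each case? Level after level on the same structures (the saddle point and the minima on both sides, from B3LYP-D3(BJ)/def2-SVP), the barrier in electronic energy above the reactant at its lowest located minimum in the gas phase reads 26.7 kcal/mol at B3LYP-D3(BJ)/def2-SVP, 26.8 kcal/mol at B3LYP-D3(BJ)/6-31G(d), 25.2 kcal/mol at B3LYP-D3(BJ)/def2-TZVP and 30.2 kcal/mol at ωB97X-D/6-311+G(d,p).

Now the other end of the path, with the open chain on the right set against the ring on the left. The vinylketene comes out with a reaction energy of -9.3 kcal/mol at B3LYP-D3(BJ)/def2-SVP in the gas phase, in electronic energy, between the reactant and the product, each at its lowest located minimum. Beside it stands a reaction energy of -7.9 kcal/mol at B3LYP-D3(BJ)/6-31G(d)//B3LYP-D3(BJ)/def2-SVP in the gas phase, in electronic energy, between the reactant and the product, each at its lowest located minimum. Next comes a reaction energy of -10.9 kcal/mol at B3LYP-D3(BJ)/def2-TZVP//B3LYP-D3(BJ)/def2-SVP in the gas phase, in electronic energy, between the reactant and the product, each at its lowest located minimum. The series ends with a reaction energy of -4.3 kcal/mol at ωB97X-D/6-311+G(d,p)//B3LYP-D3(BJ)/def2-SVP in the gas phase, in electronic energy, between the reactant and the product, each at its lowest located minimum.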